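`COC[C:1]1=[C:4](C(=O)OC)[C:2](=[O:5])[C:8](=[O:7])[O:6]1`

A methoxymethyl group stands on C1 and a methyl ester group on C4 in the reactant of `COC[C:1]1=[C:4](C(=O)OC)[C:2](=[O:5])[C:8](=[O:7])[O:6]1>>COC[C:1]([C:4](C(=O)OC)=[C:2]=[O:5])=[O:6].[C-:8]#[O+:7]`. As drawn, from left to right, this step is a loss of carbon monoxide from a furan-2,3-dione to an alpha-oxoketene. The ring of the reactant has five members: O6, C1, C4, C2 and C8. C1 and C4 share the ring's carbon-carbon double bond, and C1 is also bonded to the ring oxygen O6. C2 and C8 are adjacent carbonyl carbons: C2 bears O5 and is bonded to C4, the carbon with the ester group, while C8 bears O7 and is bonded to O6. The atom C8 thus has O6, O7 and C2 as its three neighbours. Two bonds break, O6-C8 and C8-C2. C8 is the atom they share, and it leaves the ring with O7 as a separate two-atom molecule. In that molecule, C8-O7 rises to a triple bond, with a formal negative charge on C8 and a formal positive charge on O7. No bond between previously unbonded atoms forms. The ring opens to a chain running from O6 through C1 and C4 to C2 and O5. In this chain, O6-C1 rises to a double bond, C4-C1 drops to a single bond, and C2-C4 rises to a double bond. C1 is now a ketone carbon that bears the methoxymethyl group, and C2 is the ketene carbon, doubly bonded to both C4 and O5. Counted from the reactant at its lowest located minimum: electronic energies, gas phase, geometries from B3LYP-D3(BJ)/def2-SVP throughout. The barrier of this step: 26.0 kcal/mol at M06-2X/def2-TZVP; 25.7 kcal/mol at ωB97M-V/def2-TZVP; the move, -0.3 kcal/mol. Over 219 steps of the class, computed alike, that change has a median of -1.0 kcal/mol; its middle eight tenths run from -1.5 kcal/mol to -0.4 kcal/mol: this step lies over the upper end of that span. What to allow for on a next step of this class computed alike: 0.6 kcal/mol around the barrier at M06-2X/def2-TZVP with the class's median added, as in eight of ten or more of these steps. Tried on this step: 25.0 kcal/mol expected, 25.7 kcal/mol found at ωB97M-V/def2-TZVP: off by 0.7 kcal/mol, outside the allowance.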